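In `O=[C:4]1[CH2:8][C@@:6](c2ccccc2)(c2ccc(F)cc2)[O:3]1>>O=[C:4]=[O:3].Fc1ccc([C:6](c2ccccc2)=[CH2:8])cc1` the bonds that have to go are C8-C4 and C6-O3. Nothing new is joined up between atoms that were apart: C8-C6 rises to a double bond, and O3-C4 rises to a double bond. The starting material is a four-membered ring, with a phenyl ring and a fluorophenyl ring both on C6 and the carbonyl at C4. On the right-hand side, C4 and O3 have left as carbon dioxide, and C6 and C8 stay behind as the two alkene carbons.

The step drawn here, read from left to right, is a loss of carbon dioxide from a beta-lactone ([2+2] cycloreversion to an alkene).

Anyone planning to make this alkene from the ring has two plain questions. How high is the barrier, and how much energy comes out between the two sides? And how far does each figure depend on the level of theory chosen?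

The saddle point and the minima on both sides were optimised at B3LYP-D3(BJ)/def2-SVP in the gas phase, and every other level here is a single point on those structures. Energies are given in electronic energy at B3LYP-D3(BJ)/def2-SVP in the gas phase, unless something else is named, and a barrier is counted from the reactant at its lowest located minimum. For the loss of carbon dioxide, the calculation gives a barrier of 26.6 kcal/mol in electronic energy above the reactant at its lowest located minimum at B3LYP-D3(BJ)/def2-SVP in the gas phase. Between the two sides it gives a reaction energy of -12.1 kcal/mol in electronic energy between the separate, relaxed molecules of the two sides at B3LYP-D3(BJ)/def2-SVP in the gas phase.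

Now the single points, starting with B3LYP/6-31G(d). This one returns a barrier of 26.5 kcal/mol in electronic energy above the reactant at its lowest located minimum at B3LYP/6-31G(d)//B3LYP-D3(BJ)/def2-SVP in the gas phase. Set against B3LYP-D3(BJ)/def2-SVP, B3LYP/6-31G(d)//B3LYP-D3(BJ)/def2-SVP moves the barrier, counted from the reactant at its lowest located minimum, by 0.1 kcal/mol, which counts as about the same, both in electronic energy in the gas phase. For the two sides, the same single point has a reaction energy of -15.2 kcal/mol in electronic energy between the separate, relaxed molecules of the two sides at B3LYP/6-31G(d)//B3LYP-D3(BJ)/def2-SVP in the gas phase.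

Next on the same structures is ωB97X-D/def2-TZVP. The climb comes out as a barrier of 32.3 kcal/mol in electronic energy above the reactant at its lowest located minimum at ωB97X-D/def2-TZVP//B3LYP-D3(BJ)/def2-SVP in the gas phase. Set against B3LYP-D3(BJ)/def2-SVP, ωB97X-D/def2-TZVP//B3LYP-D3(BJ)/def2-SVP raises the barrier, counted from the reactant at its lowest located minimum, by 5.7 kcal/mol, both in electronic energy in the gas phase. The two sides stand apart by a reaction energy of -13.0 kcal/mol in electronic energy between the separate, relaxed molecules of the two sides at ωB97X-D/def2-TZVP//B3LYP-D3(BJ)/def2-SVP in the gas phase.

The remaining single point is ωB97M-V/def2-TZVP. Here the climb comes out as a barrier of 34.0 kcal/mol in electronic energy above the reactant at its lowest located minimum at ωB97M-V/def2-TZVP//B3LYP-D3(BJ)/def2-SVP in the gas phase. Set against B3LYP-D3(BJ)/def2-SVP, ωB97M-V/def2-TZVP//B3LYP-D3(BJ)/def2-SVP raises the barrier, counted from the reactant at its lowest located minimum, by 7.4 kcal/mol, both in electronic energy in the gas phase. For the two sides, this single point has a reaction energy of -10.7 kcal/mol in electronic energy between the separate, relaxed molecules of the two sides at ωB97M-V/def2-TZVP//B3LYP-D3(BJ)/def2-SVP in the gas phase.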